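What happens when this alcohol and this aldehyde meet with nothing else present, and how high is the climb?

Let us read the drawing patiently: `Fc1cccc([CH2:5][OH:4])c1.COC[CH:3]=[O:8]>>Fc1cccc([CH:5]=[O:4])c1.COC[CH2:3][OH:8]`. On the left, C5 carries O4, which bears H4, and it also carries H5 and a benzene ring with a fluorine in the meta position. C3 is the aldehyde carbon of the partner: it is double-bonded to O8, and next to it stands a methylene group bearing a methoxy group. On the right, the former H5 sits on C3 and the former H4 sits on O8. The alcohol loses H4 and H5, and the aldehyde gains both. So H5-C3 and H4-O8 form, while H5-C5 and O4-H4 break. In the same drawing, C5-O4 rises to a double bond and C3-O8 drops to a single bond. As drawn, from left to right, this step is an uncatalysed transfer of two hydrogens from an alcohol to a carbonyl group.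

What would one expect from these structures alone? The forecaster reasoned that H4 would pass easily between the two oxygens. It expected O4-H4 to loosen first, with H4-O8 changing afterwards. It reasoned that this loosening would weaken H5-C5 and that H5 could then leave. The forecaster thought that moving H5 as a hydride would set the barrier, since that would stretch a strong carbon-hydrogen bond. The transition state should sit near the middle of the path. The forecaster concluded that one saddle would carry all of this with no intermediate.

Now the calculation. One convention for its numbers: unless something else is named, barriers are counted from the complex of the two partners and given in electronic energy, in the gas phase, at B3LYP-D3(BJ)/def2-SVP. The bond orders are of Wiberg's kind, in the IAO basis.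

Begin with H5 and H4 and the atoms they will reach: at 2% of the stretch of the path in which the bonds change, the electronic energy at B3LYP-D3(BJ)/def2-SVP in the gas phase is 9.0 kcal/mol above the complex of the two partners, with H5-C3 at 1.93 Å (bond order 0.05), H4-O8 at 1.68 Å (0.09), H5-C5 at 1.11 Å (0.87), O4-H4 at 0.98 Å (0.78). Then take H5-C3, H4-O8, H5-C5 and O4-H4 once more: at 53% of that stretch the energy is 25.9 kcal/mol, with H5-C3 at 1.33 Å (bond order 0.46), H4-O8 at 1.23 Å (0.40), H5-C5 at 1.35 Å (0.45), O4-H4 at 1.16 Å (0.47).

Where does the transition state lie? The blind forecast that the transition state would be central holds: judged by how far the bond changes have come at the transition state, 48% on average (under 40% early, over 60% late), the transition state is central; the per cent of the stretch says where it lies on the way, which is another measure.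

Do the four bonds change together or one after the other? H5-C5 is half changed at 53% of the stretch of the path in which the bonds change, and O4-H4 is half changed at 55% of that stretch. The blind forecast that O4-H4 would change before H4-O8 along the path stays open: the calculation does not settle it. On the shape of the path, the forecast that the path would run in one stage holds: along the path the bonds change in one stage.

For the height of the climb, the calculation offers a barrier that comes to 31.7 kcal/mol above the complex of the two partners, in electronic energy at ωB97M-V/def2-TZVP//B3LYP-D3(BJ)/def2-SVP in the gas phase. The path's own energies give a barrier that comes to 25.9 kcal/mol above the complex of the two partners, in electronic energy at B3LYP-D3(BJ)/def2-SVP in the gas phase. The blind forecast of 34.0 kcal/mol for the barrier in electronic energy above the complex of the two partners at B3LYP-D3(BJ)/def2-SVP in the gas phase was 8.1 kcal/mol too high.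

Looking onward, the point at 53% of the stretch of the path in which the bonds change is not the path's end: its energy stands 32.0 kcal/mol above the minimum at the product end of the path. The step carries a -6.1 kcal/mol reaction energy between the minima at the two ends of the path, in electronic energy at B3LYP-D3(BJ)/def2-SVP in the gas phase.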